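Three groups sit on the reacting atoms of `C/[C:2](=[N:3]\c1ccc(Br)cc1)[O:9][c:7]1ccccc1`: a methyl group on C2, a para-bromophenyl group on N3, and a phenyl group on O9, joined through its ring carbon C7. The product as drawn is `C[C:2]([N:3](c1ccc(Br)cc1)[c:7]1ccccc1)=[O:9]`. As drawn, from left to right, this step is a Chapman rearrangement.

The reactant is an aryl imidate. C2 is its central carbon, double-bonded to N3 and single-bonded to O9, and the methyl group is its third substituent. O9 links C2 to C7, and N3 links C2 to the bromine-bearing ring, where the bromine stands para to N3. The phenyl ring carries no substituent apart from O9 at C7. The molecule is neutral, with no formal charge on any atom, and its only rings are the two benzene rings. The methyl group and the bromine each keep their place on both sides of the reaction.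

Between the two structures, the C7-N3 bond forms and the C7-O9 bond breaks, so C7 exchanges O9 for N3 as its neighbour outside the ring. O9-C2 rises to a double bond, and C2-N3 drops to a single bond. The product is a neutral isomer of the reactant, a tertiary amide: O9 is now the carbonyl oxygen on C2, and N3 now bears three carbon substituents, namely C2, C7 and the para-bromophenyl ring.

The geometries come from B3LYP-D3(BJ)/def2-SVP; the barriers, electronic energies in the gas phase, count from the reactant at its lowest located minimum. This step's barrier reads 46.5 kcal/mol at M06-2X/def2-TZVP and 43.6 kcal/mol at ωB97M-V/def2-TZVP, a move by -2.9 kcal/mol. Of its class 102 steps are computed alike: for them that move has a median of -3.0 kcal/mol, and eight of ten lie between -3.7 kcal/mol and -2.7 kcal/mol: this step lies inside that span. What to allow for on a next step of this class computed alike: 0.7 kcal/mol around the barrier at M06-2X/def2-TZVP with the class's median added, as in eight of ten or more of these steps. This step's own sum, 43.5 kcal/mol, misses its barrier at ωB97M-V/def2-TZVP by 0.1 kcal/mol: within the allowance.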